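The forecaster could see the two reactants, `[H]/N=[CH:6]\C` and `[H]/N=[C:8](\C)[OH:2]`, the two products, `[H]/N=[C:6](C)/[C:8](C)=N/[H]` and `[OH2:2]`, and the list of bonds that change. It could see no geometry of the saddle point, no energy and no bond order. The drawn structures say this much. In the reactants C6 is an imine carbon that carries a methyl group and the hydrogen H6, and C8 is an imine carbon that carries a methyl group and the hydroxyl oxygen O2. In the products C6 and C8 are bonded to each other in a diimine, and the former H6 sits on O2 in a water molecule. Two bonds form, C8-C6 and O2-H6. Two bonds break, C6-H6 and C8-O2. The four reacting atoms make up a ring of four atoms at the transition state.

From this the forecaster reasoned toward a barrier. It expected a costly four-membered arrangement, in which a strong and non-acidic bond from H6 to a trigonal carbon would have to be given up. The forecaster thought that no catalyst and no solvent would be there to stabilise charge. Some relief was expected at C8, which could take on nitrilium-like character with the help of the neighbouring nitrogen lone pair as the hydroxyl group leaves. The forecaster argued that this relief, and the attraction between the two partners, should bring the barrier below the top of the range that it assumed for four-centre exchanges of this type.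

On the position of the transition state, the forecaster assumed that the two sides would lie close in energy. It reasoned that all four bonds should therefore stand near the middle of their change, and it guessed a central transition state.

On the lengths, the forecaster pictured a tight, ion-pair-like four-centre arrangement. The forming C8-C6 contact was expected to be long in it. The forecaster thought that C8-O2 would be strongly stretched beyond its reactant length, with the departing hydroxyl group expected to act as the base that takes up H6.

The energies are electronic energies at B3LYP-D3/TZVP in the gas phase, each side as the set optimised it, each molecule on its own: the energies and the saddle point come from the RGD1 data set, which assigned the saddle point to this reaction with a trained classifier and reports no path followed from it at a DFT level. Ours are the bond orders (Wiberg, IAO basis) and the IAO charges, at B3LYP-D3(BJ)/def2-SVP on the set's geometries.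

The geometry of the four-atom ring comes before the energies. For the new carbon-carbon contact the optimised saddle point has C8-C6 measuring 2.10 Å at the transition state, and the forecast of 2.00 Å for C8-C6 was 0.10 Å too short, which counts as a hit. The carbon-oxygen bond on the same carbon appears with C8-O2 measuring 1.74 Å. On this second length, the forecast of 1.95 Å for C8-O2 was 0.21 Å too long. The hydrogen is held between its two partners, with C6-H6 measuring 1.53 Å and O2-H6 measuring 1.13 Å.

The bond orders describe the same picture in another measure. Among the forming bonds, the bond order of C8-C6 at the transition state, 0.35, is smaller than that of O2-H6, 0.50. Among the breaking bonds, the bond order of C8-O2 at the transition state, 0.54, is larger than that of C6-H6, 0.28. Each bond order can be set against its change between the reactant and product pictures: C8-C6 has made 36% of its change in bond order at the transition state, and C8-O2 has made 50% of its change in bond order. For the two bonds to hydrogen, C6-H6 has made 69% of its change in bond order, and O2-H6 has made 57% of its change in bond order. On average the four forming and breaking bonds stand at 53% of their change in bond order. As to where the saddle point stands between the two sides, the blind forecast that the transition state would be central holds: the saddle point is central.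

The energies remain. Between the reactants and the products the calculation finds a reaction energy that comes to 3.5 kcal/mol. For the way back there is a reverse barrier above the separate products that comes to 78.3 kcal/mol. The forward direction has a barrier above the separate reactants that comes to 81.8 kcal/mol; the blind forecast of 72.0 kcal/mol for the barrier was 9.8 kcal/mol too low.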